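`CO[c:8]1[cH:5][cH:7]o[cH:1]1.N#Cc1cccc([CH:9]=[O:2])c1`

The methoxy group sits on C8, next to C1, and C1 is one of the two ring carbons bonded to the furan oxygen. The other such carbon, C7, carries only a hydrogen and is joined to C5. On the partner, the aldehyde carbon C9 bears an aryl ring with a cyano group meta to it, and O2 is the aldehyde oxygen. The step as drawn is `CO[c:8]1[cH:5][cH:7]o[cH:1]1.N#Cc1cccc([CH:9]=[O:2])c1>>CO[C:8]1=[CH:5][C@@H:7]2O[C@H:1]1[C@H:9](c1cccc(C#N)c1)[O:2]2`. As drawn, from left to right, this step is a hetero-Diels-Alder reaction of a diene with a heterodienophile. Two bonds form, C1-C9 and C7-O2. C9-O2 drops to a single bond and C8-C5 rises to a double bond.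

From the structures one would expect a carbonyl partner to give a weak driving force. The forecaster reasoned that a strong carbon-oxygen double bond would be traded for a carbon-oxygen single bond and a carbon-carbon single bond. It expected the furan ring and the aldehyde's conjugation with the aryl ring to be sacrificed as well. The forecaster expected the enol ether in the product to leave the step modestly downhill. The forecaster thought the methoxy group on C8 would push electron density toward C1 and the cyano group would make C9 more electrophilic. It expected this pairing to lower somewhat the barrier of a furan reacting with no catalyst.

What follows is electronic energy at ωB97M-V/def2-TZVP on geometries from B3LYP-D3(BJ)/def2-SVP in the gas phase, with each barrier counted from the separated molecules, wherever nothing else is named. The step faces a barrier of 16.0 kcal/mol above the separated molecules, in electronic energy at ωB97M-V/def2-TZVP//B3LYP-D3(BJ)/def2-SVP in the gas phase. The blind forecast of 27.0 kcal/mol for the barrier in electronic energy above the separated molecules at ωB97M-V/def2-TZVP//B3LYP-D3(BJ)/def2-SVP in the gas phase was 11.0 kcal/mol too high.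

Zero-point energy is the next thing to bring in, and the climb comes out as a barrier of 17.6 kcal/mol above the separated molecules, in electronic energy with zero-point energy at ωB97M-V/def2-TZVP//B3LYP-D3(BJ)/def2-SVP in the gas phase. Next comes a barrier of 16.9 kcal/mol above the separated molecules, in enthalpy at ωB97M-V/def2-TZVP//B3LYP-D3(BJ)/def2-SVP in the gas phase. Free energy gives a barrier of 31.1 kcal/mol above the separated molecules, in free energy (harmonic, 1 atm) at ωB97M-V/def2-TZVP//B3LYP-D3(BJ)/def2-SVP in the gas phase. The treatment of low modes gives a barrier of 32.1 kcal/mol above the separated molecules, in free energy (low modes after Grimme, 1 atm) at ωB97M-V/def2-TZVP//B3LYP-D3(BJ)/def2-SVP in the gas phase. The standard state of a free energy for dissolved species is the reference concentration at which every species is taken to stand, a molar concentration in place of a gas pressure. On that footing the harmonic treatment shows a barrier of 29.2 kcal/mol above the separated molecules, in free energy (harmonic, 1 M) at ωB97M-V/def2-TZVP//B3LYP-D3(BJ)/def2-SVP in the gas phase. The low-mode treatment shows a barrier of 30.2 kcal/mol above the separated molecules, in free energy (low modes after Grimme, 1 M) at ωB97M-V/def2-TZVP//B3LYP-D3(BJ)/def2-SVP in the gas phase.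

So far every barrier starts from the separated molecules. The two partners can also sit together in a complex at the reactant end of the path. Here the step shows a barrier of 21.4 kcal/mol above the complex of the two partners, in electronic energy at ωB97M-V/def2-TZVP//B3LYP-D3(BJ)/def2-SVP in the gas phase. The low-mode treatment from the same starting point gives a barrier of 24.2 kcal/mol above the complex of the two partners, in free energy (low modes after Grimme, 1 atm) at ωB97M-V/def2-TZVP//B3LYP-D3(BJ)/def2-SVP in the gas phase. Counted from the complex of the two partners the barrier in electronic energy at B3LYP-D3(BJ)/def2-SVP in the gas phase is 7.8 kcal/mol higher than counted from the separated molecules. One caution: in a basis of this size each partner borrows the other's basis functions once the two are close, which lowers the complex and the transition state by a few kcal/mol against the separated molecules (basis-set superposition).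

Where the step leads comes next. The two sides have a reaction energy that comes to -4.8 kcal/mol between the separate, relaxed molecules of the two sides, in electronic energy at ωB97M-V/def2-TZVP//B3LYP-D3(BJ)/def2-SVP in the gas phase. The blind forecast of -6.0 kcal/mol for the reaction energy in electronic energy between the separate, relaxed molecules of the two sides at ωB97M-V/def2-TZVP//B3LYP-D3(BJ)/def2-SVP in the gas phase was 1.2 kcal/mol too low, which counts as a hit. The path has a reaction energy that comes to 0.6 kcal/mol between the minima at the two ends of the path, in electronic energy at ωB97M-V/def2-TZVP//B3LYP-D3(BJ)/def2-SVP in the gas phase. The same path has a reaction energy that comes to 8.3 kcal/mol between the minima at the two ends of the path, in electronic energy at B3LYP-D3(BJ)/def2-SVP in the gas phase.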